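On the left of `FC(F)(F)[C:9]#[N+:7][N-:3]c1ccccc1.CS(=O)(=O)[C:8]#[N:1]>>CS(=O)(=O)[c:8]1[n:3](-c2ccccc2)[n:7][c:9](C(F)(F)F)[n:1]1`, a trifluoromethyl group sits on C9 and a phenyl ring sits on N3, with N7 standing between these two atoms in an open chain of three. N7 bears a formal positive charge and N3 a formal negative charge. In the partner, a methylsulfonyl group sits on C8 through its sulfur atom, and N1 is the terminal atom, triple-bonded to C8. The step drawn here, read from left to right, is a 1,3-dipolar cycloaddition of a nitrile imine to a cyano group. Two bonds form: C9-N1 joins the carbon that bears the trifluoromethyl group to the terminal nitrogen of the partner, and N3-C8 joins the nitrogen that bears the phenyl ring to the carbon that bears the methylsulfonyl group. The drawn product, `CS(=O)(=O)[c:8]1[n:1][c:9](C(F)(F)F)[n:7][n:3]1-c1ccccc1`, is a neutral molecule with a ring of five atoms. Walking round that ring gives C8, N3, N7, C9 and N1, so N1 ends up between the two carbons, and N3 and N7 stay bonded to each other. Each of the three substituents stays on its atom. C9-N7 and N1-C8 stand as triple bonds in the drawing on the left and as ring bonds in the drawing on the right.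

Two quantities describe this step along its path: the energy, and the distances C9-N1 and N3-C8 with their bond orders. What follows is electronic energy at B3LYP-D3(BJ)/def2-SVP in the gas phase, with each barrier counted from the complex of the two partners, wherever nothing else is named. The bond orders are of Wiberg's kind, in the IAO basis. The path has a single stage. The atoms to watch are C9 with N1 and N3 with C8. 1% into the stretch of the path in which the bonds change, the electronic energy at B3LYP-D3(BJ)/def2-SVP in the gas phase stands at 4.1 kcal/mol above the complex of the two partners; C9-N1 is 2.53 Å long (bond order 0.07), N3-C8 is 2.49 Å long (0.09). Where on the path does the transition state lie? The transition state is reached at 29% of the stretch of the path in which the bonds change. How far have the two forming bonds come there? The two forming bonds have made 16% of their change in bond order at the transition state, on average: by that measure (under 40% early, over 60% late) it is early; where it lies on the way, in per cent of the stretch, is another measure. How high does the transition state stand? The calculation gives a 6.2 kcal/mol barrier above the complex of the two partners, in electronic energy at B3LYP-D3(BJ)/def2-SVP in the gas phase. Beside it stands an 8.5 kcal/mol barrier above the complex of the two partners, in electronic energy at ωB97M-V/def2-TZVP//B3LYP-D3(BJ)/def2-SVP in the gas phase. The next point again concerns C9-N1 and N3-C8. 73% into the stretch of the path in which the bonds change, the electronic energy at B3LYP-D3(BJ)/def2-SVP in the gas phase stands at 24.4 kcal/mol below the complex of the two partners; C9-N1 is 1.59 Å long (bond order 0.96), N3-C8 is 1.80 Å long (0.77). At 73% of that stretch the path is not yet at its end: the energy there lies 59.0 kcal/mol above the minimum at the product end of the path. The step has a reaction energy that comes to -83.4 kcal/mol between the minima at the two ends of the path, in electronic energy at B3LYP-D3(BJ)/def2-SVP in the gas phase.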